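Here is the step as drawn: `COc1ccc([C:9]2=[CH:4][C:1](=O)[C@H:2]2C)cc1>>COc1ccc(/[C:9]([CH:4]=[C:1]=O)=[CH:2]/C)cc1`. Start with the groups. The left-hand structure holds a four-membered ring. C9 carries a benzene ring with a methoxy group at the para position, and C4 beside it carries one hydrogen, with the ring double bond between these two carbons. C1 is the ketone carbon. C2 carries a methyl group and one hydrogen, and it links C1 back to C9.

The bond that breaks is C1-C2, between the ketone carbon and the carbon with the methyl group. C1-C4 rises to a double bond. C9-C2 rises to a double bond. C4-C9 drops to a single bond. The aryl group stays on C9 and the methyl group stays on C2. The step drawn here, read from left to right, is an electrocyclic ring opening of a cyclobutenone to a vinylketene.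

A synthetic chemist wants two things from this: what it costs to open the ring, and where the product ends up relative to the ring. How high is the barrier? What number does each level of theory put on it, and what number on the reaction energy?

The saddle point and the minima on both sides were optimised at B3LYP-D3(BJ)/def2-SVP, and every other level here is a single point on those structures. The level here is B3LYP-D3(BJ)/def2-SVP in the gas phase and the kind of energy electronic energy, save where another is named; a barrier is measured from the reactant at its lowest located minimum.

The geometry's own level puts the cost of opening the ring at a barrier of 28.6 kcal/mol at B3LYP-D3(BJ)/def2-SVP in the gas phase, in electronic energy, above the reactant at its lowest located minimum. The first single point gives a barrier of 29.3 kcal/mol at B3LYP/6-31G(d)//B3LYP-D3(BJ)/def2-SVP in the gas phase, in electronic energy, above the reactant at its lowest located minimum. The second gives a barrier of 31.0 kcal/mol at M06-2X/6-311+G(d,p)//B3LYP-D3(BJ)/def2-SVP in the gas phase, in electronic energy, above the reactant at its lowest located minimum. The third gives a barrier of 32.6 kcal/mol at ωB97X-D/def2-TZVP//B3LYP-D3(BJ)/def2-SVP in the gas phase, in electronic energy, above the reactant at its lowest located minimum.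

Now the two ends of the path. The geometry's own level gives a 2.6 kcal/mol reaction energy at B3LYP-D3(BJ)/def2-SVP in the gas phase, in electronic energy, between the reactant and the product, each at its lowest located minimum. The first single point gives a 4.3 kcal/mol reaction energy at B3LYP/6-31G(d)//B3LYP-D3(BJ)/def2-SVP in the gas phase, in electronic energy, between the reactant and the product, each at its lowest located minimum. From the second comes a 2.0 kcal/mol reaction energy at M06-2X/6-311+G(d,p)//B3LYP-D3(BJ)/def2-SVP in the gas phase, in electronic energy, between the reactant and the product, each at its lowest located minimum. From the third comes a 4.5 kcal/mol reaction energy at ωB97X-D/def2-TZVP//B3LYP-D3(BJ)/def2-SVP in the gas phase, in electronic energy, between the reactant and the product, each at its lowest located minimum.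

How far does each barrier stand from the one on the geometry's own level? For the first single point, set against B3LYP-D3(BJ)/def2-SVP, B3LYP/6-31G(d)//B3LYP-D3(BJ)/def2-SVP moves the barrier, counted from the reactant at its lowest located minimum, by 0.7 kcal/mol, which counts as about the same, both in electronic energy in the gas phase. For the second, set against B3LYP-D3(BJ)/def2-SVP, M06-2X/6-311+G(d,p)//B3LYP-D3(BJ)/def2-SVP raises the barrier, counted from the reactant at its lowest located minimum, by 2.4 kcal/mol, both in electronic energy in the gas phase. For the third, set against B3LYP-D3(BJ)/def2-SVP, ωB97X-D/def2-TZVP//B3LYP-D3(BJ)/def2-SVP raises the barrier, counted from the reactant at its lowest located minimum, by 4.0 kcal/mol, both in electronic energy in the gas phase.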